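Look with me at what sits on the reacting atoms in this reaction as drawn: `C/[N:1]=[C:3](\C)[O:2][C:5](=O)C1CCC1>>C[N:1]([C:3](C)=[O:2])[C:5](=O)C1CCC1`. As drawn, from left to right, this step is a Mumm rearrangement. What do you see on the left? You see a chain of N1, C3, O2 and C5. N1 carries a methyl group and is double-bonded to C3. C3 carries a methyl group of its own and is singly bonded to O2. And C5? It is a carbonyl carbon, attached to O2, to its own carbonyl oxygen and to a cyclobutane ring, a ring of four carbons. On the right you have an imide: N1 carries its methyl group, C3 as an acetyl carbon, and C5 as the carbonyl carbon on the cyclobutane ring. Which bonds change? N1-C5 forms and O2-C5 breaks: C5 passes from O2 to N1. C3-O2 rises to a double bond, and C3-N1 drops to a single bond. Every barrier is taken from the reactant at its lowest located minimum; a solvent model enters by single points alone, on the geometries optimised in the gas phase; the level is B3LYP-D3(BJ)/def2-SVP throughout, and the kind of energy is electronic. This step's barrier stands at 16.2 kcal/mol in a conductor-like polarizable continuum model of acetonitrile and at 16.0 kcal/mol in the SMD (solvation model based on density) continuum model of acetonitrile: a change of -0.2 kcal/mol. Across the 155 steps counted in this class, a median shift of -0.5 kcal/mol is found, and a span of -0.8 kcal/mol to -0.3 kcal/mol for eight of ten; this step is one of the counted; it lies above that span. If a further step of this class is in question, the estimate of the barrier in the SMD model of acetonitrile is the value in the conductor-like model of acetonitrile less 0.5 kcal/mol; the margin that goes with the estimate is 0.3 kcal/mol, the span's greatest distance from the median; the margin is as wide as the shift scatters in the class and says nothing of a model's accuracy; the margin of this class is larger than half of its median shift (0.3 kcal/mol against 0.5 kcal/mol): in eight of ten counted steps the barrier shifts the same way, by -0.8 kcal/mol at one end and -0.3 kcal/mol at the other. Taking this step as the case, 16.2 kcal/mol less 0.5 kcal/mol is 15.7 kcal/mol; computed in the SMD model of acetonitrile, the barrier is 16.0 kcal/mol, so that 0.3 kcal/mol lies between the two, inside the margin; the barrier in the conductor-like model of acetonitrile, left as it is, lies 0.2 kcal/mol from the value computed in the SMD model of acetonitrile: nearer than the rule's estimate; the margin goes by the span's longer side, so a step past the end that lies nearer the median may still be inside it.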